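On seeing the structures, the forecaster thought of the five-membered ring and its four nitrogen atoms. The step in question is drawn as `C[c:5]1[n:2][n:7][n:8](-c2ccccc2-c2ccoc2)[n:1]1>>C[C:5]#[N+:1][N-:8]c1ccccc1-c1ccoc1.[N:2]#[N:7]`. The step drawn here, read from left to right, is a loss of dinitrogen from a 2-substituted tetrazole to a nitrile imine.

Read from the drawing, the ring runs through C5, N2, N7, N8 and N1 and back to C5. C5 carries the methyl group. N8 carries a benzene ring, and the ortho position of that benzene ring bears a furyl ring. N1 stands between C5 and N8 and keeps both of these neighbours in the product. N2 and N7 are neighbours in the ring, and they leave as dinitrogen, where a triple bond joins them. C5-N2 and N8-N7 are the two bonds that break. What stays behind is an open chain of C5, N1 and N8, with the methyl group at one end and the aryl group at the other. That chain is drawn with a triple bond between C5 and N1, a positive formal charge on N1 and a negative formal charge on N8. Three questions can be put to this drawing: how high the barrier is, how long the two breaking bonds are at the transition state, and where on the path that transition state stands.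

The forecaster reasoned that the main cost would lie in opening the ring and in the high energy of the dipole that would form. It argued that the strong triple bond of the departing dinitrogen would supply the driving force. It thought of this fragmentation as a slow thermal process, and it inferred a figure for the barrier from that. The forecaster expected the step to be somewhat endothermic in electronic energy, and it concluded that the transition state would be central. The forecaster pictured both ring bonds as stretched at that point. It reasoned that the loss of C5-N2 would be the better compensated because C5 would gain triple-bond character to N1. It concluded that C5-N2 should be the longer of the two at the transition state and that N8-N7 should be the shorter.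

The calculation takes up these questions in the same sequence, and energy comes first. What follows is electronic energy at PBE0-D3(BJ)/def2-TZVP on geometries from B3LYP-D3(BJ)/def2-SVP in the gas phase, with each barrier counted from the minimum at the reactant end of the path, wherever nothing else is named. The barrier in electronic energy above the minimum at the reactant end of the path in the gas phase, always with the saddle point and the minima on both sides as optimised at B3LYP-D3(BJ)/def2-SVP, comes to 35.9 kcal/mol at B3LYP-D3(BJ)/def2-SVP, 33.2 kcal/mol at B3LYP-D3(BJ)/def2-TZVP, 44.8 kcal/mol at M06-2X/6-31G(d), 44.5 kcal/mol at ωB97X-D/6-311+G(d,p) and 42.3 kcal/mol at PBE0-D3(BJ)/def2-TZVP. On the height of this climb, the blind forecast of 41.0 kcal/mol for the barrier in electronic energy above the minimum at the reactant end of the path at PBE0-D3(BJ)/def2-TZVP//B3LYP-D3(BJ)/def2-SVP in the gas phase lies 1.3 kcal/mol under the calculated value and counts as a hit. The path as a whole carries a 21.8 kcal/mol reaction energy between the minima at the two ends of the path, in electronic energy at PBE0-D3(BJ)/def2-TZVP//B3LYP-D3(BJ)/def2-SVP in the gas phase.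

The geometry of the saddle point comes next, one breaking bond at a time. The optimised reactant has a C5-N2 distance of 1.36 Å at the reactant end of the path, and the saddle point has a C5-N2 distance of 1.77 Å at the transition state. The forecast of 2.10 Å for C5-N2 is 0.33 Å longer than the calculated value. The second ring bond is taken in the same way. In the reactant the calculation places an N8-N7 distance of 1.33 Å at the reactant end of the path, and the saddle point carries an N8-N7 distance of 2.20 Å at the transition state. For this bond, the forecast of 1.90 Å for N8-N7 is 0.30 Å shorter than the calculated value. The forecast that C5-N2 would be the longer of the two at the transition state does not hold: N8-N7 is the longer.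

The motion across the saddle point can be read from its vibration, and the structure has a single imaginary frequency of 438i cm-1. Of the stretching of the two breaking bonds in the imaginary mode, C5-N2 makes up 87%. The path has a single stage.

The last question needs the electronic picture of the saddle point. By bond order is meant the Wiberg bond order in the IAO basis, by charge the IAO charge, at B3LYP-D3(BJ)/def2-SVP. On the atom bearing the aryl group, the path runs from a charge of 0.14 e on N8 at the reactant end of the path to a charge of -0.18 e on N8 at the transition state. Within the departing pair, the calculation has a charge of -0.22 e on N2 at the reactant end of the path and a charge of -0.05 e on N2 at the transition state. The breaking bonds stand at a C5-N2 bond order of 0.54 and an N8-N7 bond order of 0.30. In the departing pair and in the chain, the saddle point has an N7-N2 bond order of 2.51 and a C5-N1 bond order of 1.90. C5-N2 stands at 60% of its change in bond order, and N8-N7 stands at 76% of its change in bond order. The two breaking bonds have made 68% of their change in bond order on average, with a synchronicity of 0.88 at the transition state. On where the saddle point stands along the path, the blind forecast that the transition state would be central does not hold: the saddle point is late. PBE0-D3(BJ)/def2-TZVP puts this step's reaction energy too high: on the same geometries ωB97M-V/def2-TZVP gives +18.4 kcal/mol. ωB97M-V/def2-TZVP also gives this step a barrier of 44.7 kcal/mol, though it may overshoot there.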